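Start with the drawn structure, `c1cc([C@@H:2]([O:5][CH:1]=[CH2:6])[CH:4]=[CH2:8])ccn1`. C2 is the busy carbon. It carries a pyridyl ring joined through the ring carbon opposite the nitrogen, a vinyl group made of C4 and C8, and the ether oxygen O5. On the other side of O5 sits a second vinyl group, C1 and C6. So the chain C6, C1, O5, C2, C4, C8 is an allyl vinyl ether with two free methylene ends.

In the product, `c1cc(/[CH:2]=[CH:4]\[CH2:8][CH2:6][CH:1]=[O:5])ccn1`, those ends are joined. C6-C8 forms and O5-C2 breaks. C1-O5 rises to a double bond and gives the aldehyde, while C2-C4 rises to a double bond that stands next to the pyridyl ring. C6-C1 drops to a single bond, and C4-C8 drops to a single bond as well. At the saddle point the six reacting atoms form a ring, and its shape is a chair.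

How high is the climb to that chair, and how does the answer depend on the level that is asked? A word on conventions comes before any energy: the level is B3LYP-D3(BJ)/def2-SVP in the gas phase and the energies are given in electronic energy, unless something else is named; a barrier is counted from the reactant at its lowest located minimum. The saddle point and the minima on both sides were optimised there, and every other level is a single point on those structures.

For the geometry's own level the calculation finds a barrier in electronic energy above the reactant at its lowest located minimum at B3LYP-D3(BJ)/def2-SVP in the gas phase that comes to 25.8 kcal/mol. The rearrangement comes with a reaction energy of -18.9 kcal/mol in electronic energy between the separate, relaxed molecules of the two sides at B3LYP-D3(BJ)/def2-SVP in the gas phase.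

What does each of the other levels say of the same step? Take them by name, one after another. The next entry is a barrier in electronic energy above the reactant at its lowest located minimum at B3LYP-D3(BJ)/def2-TZVP//B3LYP-D3(BJ)/def2-SVP in the gas phase that comes to 24.6 kcal/mol. As for the shift, set against B3LYP-D3(BJ)/def2-SVP, B3LYP-D3(BJ)/def2-TZVP//B3LYP-D3(BJ)/def2-SVP lowers the barrier, counted from the reactant at its lowest located minimum, by 1.2 kcal/mol, both in electronic energy in the gas phase. Then comes a barrier in electronic energy above the reactant at its lowest located minimum at PBE0-D3(BJ)/def2-TZVP//B3LYP-D3(BJ)/def2-SVP in the gas phase that comes to 27.6 kcal/mol. Here set against B3LYP-D3(BJ)/def2-SVP, PBE0-D3(BJ)/def2-TZVP//B3LYP-D3(BJ)/def2-SVP raises the barrier, counted from the reactant at its lowest located minimum, by 1.8 kcal/mol, both in electronic energy in the gas phase. A further single point yields a barrier in electronic energy above the reactant at its lowest located minimum at M06-2X/6-311+G(d,p)//B3LYP-D3(BJ)/def2-SVP in the gas phase that comes to 32.0 kcal/mol. In this case set against B3LYP-D3(BJ)/def2-SVP, M06-2X/6-311+G(d,p)//B3LYP-D3(BJ)/def2-SVP raises the barrier, counted from the reactant at its lowest located minimum, by 6.2 kcal/mol, both in electronic energy in the gas phase. The remaining entry is a barrier in electronic energy above the reactant at its lowest located minimum at ωB97X-D/6-311+G(d,p)//B3LYP-D3(BJ)/def2-SVP in the gas phase that comes to 31.1 kcal/mol. For this level, set against B3LYP-D3(BJ)/def2-SVP, ωB97X-D/6-311+G(d,p)//B3LYP-D3(BJ)/def2-SVP raises the barrier, counted from the reactant at its lowest located minimum, by 5.3 kcal/mol, both in electronic energy in the gas phase.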